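Question: how does the open chain `[CH2:8]=[N:7]/[CH:2]=[CH:6]\[CH:3]=[C:1](\N)O` close to the ring `NC1(O)C=CC=NC1`, where on the path does the transition state lie, and how high is the barrier?

Start from what is drawn. C1 carries an amino group and a hydroxyl group and is doubly bonded to C3. C3 is singly bonded to C6, and C6 is doubly bonded to C2. C2 is bonded to the nitrogen N7, which is doubly bonded to the methylene end C8. The six labelled atoms make up a chain with three double bonds, whose two ends are C1 and C8. In the product these ends are joined: C1-C8 forms, and the ring has six atoms. Around the ring the drawn bonds shift. C1-C3 drops to a single bond and C3-C6 rises to a double bond. C2-C6 drops to a single bond and C2-N7 rises to a double bond. C8-N7 drops to a single bond. No drawn bond breaks. C1 and C8 both end as saturated centres, and C1 keeps its amino and hydroxyl groups.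

What would one expect from these structures alone? The forecaster reasoned that a closure which makes a single new bond and breaks none should pass through one transition state, so that the path would run in one stage. The forecaster thought that the two heteroatom groups should make the C1 end rich in electrons and that the imine carbon C8 should be the electrophilic partner, but it was mistaken to take C1 as the nucleophile, since such donors enrich the far carbon of the double bond, C3, rather than C1. From its premise it reasoned that charge would flow from the one end toward the other and that this should stabilise the cyclic transition state. The forecaster judged that the barrier should be lowered by this, against a cost in conjugation and in reaching a compact chain. The forecaster assumed an exothermic closure driven in part by charge transfer, so it expected a central transition state.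

Now the path itself. For the energies, what follows is electronic energy at B3LYP-D3(BJ)/def2-SVP in the gas phase wherever nothing else is named, with each barrier counted from the minimum at the reactant end of the path. For the bonds, charges are IAO charges and bond orders are Wiberg bond orders in the IAO basis. The place to look is the gap between the two chain ends at the top of the profile: at 43% of the stretch of the path in which the bonds change the electronic energy at B3LYP-D3(BJ)/def2-SVP in the gas phase is 19.7 kcal/mol above the minimum at the reactant end of the path, with C1-C8 at 2.23 Å (bond order 0.37). On the position of the saddle point: the blind forecast that the transition state would be central does not hold: judged by how far the bond changes have come, the transition state is early. On the course of the bond changes: the forecast that the path would run in one stage holds: along the path the bonds change in one stage.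

The next thing to look at is the same pair of atoms close to the product end. There, at 97% of the stretch of the path in which the bonds change the electronic energy at B3LYP-D3(BJ)/def2-SVP in the gas phase is -5.5 kcal/mol above the minimum at the reactant end of the path, with C1-C8 at 1.68 Å (bond order 0.90).

That leaves the height. The calculation gives a barrier in electronic energy above the minimum at the reactant end of the path at B3LYP-D3(BJ)/def2-SVP in the gas phase that comes to 19.7 kcal/mol. With the second functional on the same geometries it gives a barrier in electronic energy above the minimum at the reactant end of the path at ωB97M-V/def2-TZVP//B3LYP-D3(BJ)/def2-SVP in the gas phase that comes to 24.2 kcal/mol. On the height: the blind forecast of 21.0 kcal/mol for the barrier in electronic energy above the minimum at the reactant end of the path at B3LYP-D3(BJ)/def2-SVP in the gas phase lies 1.3 kcal/mol over the calculated value and counts as a hit.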